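`CC(C)C[C:3]([SiH2:8]C)=[O:1]`

The carbonyl carbon C3 carries an isobutyl group, the oxygen O1 and a silicon, Si8, and that silicon bears a methyl group and two hydrogens. The step as drawn is `CC(C)C[C:3]([SiH2:8]C)=[O:1]>>CC(C)C[C:3][O:1][SiH2:8]C`. Across the arrow, Si8-O1 forms and Si8-C3 breaks, while C3-O1 drops to a single bond. The isobutyl group stays on C3, which is left with two neighbours in the drawn product. The step drawn here, read from left to right, is a 1,2-shift of silicon from carbon to oxygen in an acylsilane.

From these structures one would expect the step to run uphill. The forecaster reasoned that the silicon-oxygen bond gained would not fully make up for the lost carbonyl pi bond and the divalent carbon left at C3. The forecaster pictured silicon bridging C3 and O1 on the way across. It reasoned that this bridged geometry would put the barrier above the reaction energy.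

How high is the saddle point above the reactant? What follows is electronic energy at ωB97M-V/def2-TZVP on geometries from B3LYP-D3(BJ)/def2-SVP in the gas phase, with each barrier counted from the reactant at its lowest located minimum, wherever nothing else is named. For this shift of silicon, the calculation gives a 30.0 kcal/mol barrier at ωB97M-V/def2-TZVP//B3LYP-D3(BJ)/def2-SVP in the gas phase, in electronic energy, above the reactant at its lowest located minimum. The blind forecast of 36.0 kcal/mol for the barrier in electronic energy above the reactant at its lowest located minimum at ωB97M-V/def2-TZVP//B3LYP-D3(BJ)/def2-SVP in the gas phase came out 6.0 kcal/mol too high.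

That figure is a bare electronic energy, and a chemist wants to know what it becomes in other kinds of energy. Zero-point energy comes in next, with a 29.3 kcal/mol barrier at ωB97M-V/def2-TZVP//B3LYP-D3(BJ)/def2-SVP in the gas phase, in electronic energy with zero-point energy, above the reactant at its lowest located minimum. Enthalpy comes after it, at a 28.8 kcal/mol barrier at ωB97M-V/def2-TZVP//B3LYP-D3(BJ)/def2-SVP in the gas phase, in enthalpy, above the reactant at its lowest located minimum.

The next figure is the one tied to the rate of a step: the gap between the saddle point and the reactant once heat and disorder are both counted. Here the step has a 30.1 kcal/mol barrier at ωB97M-V/def2-TZVP//B3LYP-D3(BJ)/def2-SVP in the gas phase, in free energy (harmonic, 1 atm), above the reactant at its lowest located minimum. Treating the low modes differently gives a 29.8 kcal/mol barrier at ωB97M-V/def2-TZVP//B3LYP-D3(BJ)/def2-SVP in the gas phase, in free energy (low modes after Grimme, 1 atm), above the reactant at its lowest located minimum. Changing the standard state gives a 30.1 kcal/mol barrier at ωB97M-V/def2-TZVP//B3LYP-D3(BJ)/def2-SVP in the gas phase, in free energy (harmonic, 1 M), above the reactant at its lowest located minimum and a 29.8 kcal/mol barrier at ωB97M-V/def2-TZVP//B3LYP-D3(BJ)/def2-SVP in the gas phase, in free energy (low modes after Grimme, 1 M), above the reactant at its lowest located minimum.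

Now the method, with the structures left alone. Level after level on the same structures (the saddle point and the minima on both sides, from B3LYP-D3(BJ)/def2-SVP), the barrier in electronic energy above the reactant at its lowest located minimum in the gas phase reads 37.2 kcal/mol at B3LYP-D3(BJ)/def2-SVP, 35.2 kcal/mol at B3LYP-D3(BJ)/6-31G(d), 33.5 kcal/mol at B3LYP-D3(BJ)/def2-TZVP, 32.9 kcal/mol at M06-2X/6-31G(d) and 30.0 kcal/mol at ωB97M-V/def2-TZVP. Starting from the level that supplied the geometries, in electronic energy in the gas phase, the change from B3LYP-D3(BJ)/def2-SVP to B3LYP-D3(BJ)/6-31G(d)//B3LYP-D3(BJ)/def2-SVP lowers the barrier, counted from the reactant at its lowest located minimum, by 2.0 kcal/mol. Keeping that same starting point, in electronic energy in the gas phase, the change from B3LYP-D3(BJ)/def2-SVP to B3LYP-D3(BJ)/def2-TZVP//B3LYP-D3(BJ)/def2-SVP lowers the barrier, counted from the reactant at its lowest located minimum, by 3.7 kcal/mol. Then, with a different functional, in electronic energy in the gas phase, the change from B3LYP-D3(BJ)/def2-SVP to M06-2X/6-31G(d)//B3LYP-D3(BJ)/def2-SVP lowers the barrier, counted from the reactant at its lowest located minimum, by 4.3 kcal/mol.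

Solvent comes in at the end of the list. At B3LYP-D3(BJ)/def2-SVP, in electronic energy, a conductor-like polarizable continuum model of acetonitrile in place of the gas phase moves the barrier, counted from the reactant at its lowest located minimum, by 0.7 kcal/mol: the two values count as about the same. Switching the model, at B3LYP-D3(BJ)/def2-SVP, in electronic energy, the SMD (solvation model based on density) continuum model of acetonitrile in place of the gas phase moves the barrier, counted from the reactant at its lowest located minimum, by 0.0 kcal/mol: the two values count as about the same. Turning to the other solvent, at B3LYP-D3(BJ)/def2-SVP, in electronic energy, a conductor-like polarizable continuum model of toluene in place of the gas phase moves the barrier, counted from the reactant at its lowest located minimum, by 0.4 kcal/mol: the two values count as about the same. Switching the model again, at B3LYP-D3(BJ)/def2-SVP, in electronic energy, the SMD (solvation model based on density) continuum model of toluene in place of the gas phase moves the barrier, counted from the reactant at its lowest located minimum, by 0.0 kcal/mol: the two values count as about the same.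

That leaves the question of where the step leads. The path ends at a reaction energy of 25.4 kcal/mol at ωB97M-V/def2-TZVP//B3LYP-D3(BJ)/def2-SVP in the gas phase, in electronic energy, between the minima at the two ends of the path. The geometry's own level has a reaction energy of 32.4 kcal/mol at B3LYP-D3(BJ)/def2-SVP in the gas phase, in electronic energy, between the minima at the two ends of the path. The calculation also holds a reaction energy of 27.1 kcal/mol at ωB97M-V/def2-TZVP//B3LYP-D3(BJ)/def2-SVP in the gas phase, in electronic energy, between the reactant and the product, each at its lowest located minimum. The blind forecast of 24.0 kcal/mol for the reaction energy in electronic energy between the reactant and the product, each at its lowest located minimum at ωB97M-V/def2-TZVP//B3LYP-D3(BJ)/def2-SVP in the gas phase came out 3.1 kcal/mol too low.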